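`CC(=O)[C@@:1]1([S@@:8](C)=[O:9])CCCC[CH2:6]1`

The question is which bonds change in this step and what barrier it has. On C1 of a cyclohexane ring sit an acetyl group and a methylsulfinyl group, the latter with sulfur S8 and oxygen O9, and the ring neighbour C6 is a methylene carbon bearing H6. As drawn, the step is `CC(=O)[C@@:1]1([S@@:8](C)=[O:9])CCCC[CH2:6]1>>CC(=O)[C:1]1=[CH:6]CCCC1.C[S:8][OH:9]`. The step drawn here, read from left to right, is a sulfoxide syn elimination. One product, `CC(=O)[C:1]1=[CH:6]CCCC1`, is a cyclohexene with the acetyl group on C1. The other, `C[S:8][OH:9]`, is methanesulfenic acid, in which O9 bears the former H6. C1-S8 breaks. H6-C6 breaks, H6 passes from C6 to O9, and H6-O9 forms. C6-C1 rises to a double bond. C1 has four neighbours in the reactant, namely S8, C6, the acetyl carbon and the other ring carbon, and three in the cyclohexene. C6 has two hydrogens in the reactant and one in the cyclohexene. The sulfur-oxygen bond is drawn double in the reactant and single in the acid. Barriers are heights above the reactant at its lowest located minimum; every structure stays as optimised in the gas phase; a solvent model changes the energy alone; barriers are told in electronic energy, at B3LYP-D3(BJ)/def2-SVP. This step's barrier is 24.1 kcal/mol in the gas phase and 24.7 kcal/mol in a conductor-like polarizable continuum model of acetonitrile; the shift with the change of medium is +0.6 kcal/mol. Taking the 106 counted steps of the class together, the median shift of the barrier is +2.0 kcal/mol; eight of ten lie between +0.8 kcal/mol and +3.0 kcal/mol; this step belongs to those counted and lies below that span. Should a further step of the class come up, the barrier in the gas phase plus 2.0 kcal/mol serves as the estimate of the one in the conductor-like model of acetonitrile; that estimate has a margin of 1.2 kcal/mol, the farthest that the span runs from its median; such a margin leaves the continuum model's own error aside; with 1.2 kcal/mol of margin on 2.0 kcal/mol, eight cases of ten share the sign of the shift, while its size runs from +0.8 kcal/mol to +3.0 kcal/mol. Taking this step as the case, 24.1 kcal/mol plus 2.0 kcal/mol is 26.1 kcal/mol; computed in the conductor-like model of acetonitrile, the barrier is 24.7 kcal/mol, so that 1.4 kcal/mol lies between the two, outside the margin; without the 2.0 kcal/mol of the rule the gap is 0.6 kcal/mol, the smaller of the two: here the 2.0 kcal/mol takes the estimate further off. With the geometries unchanged, a better level, ωB97M-V/def2-TZVP, gives this step a gas-phase barrier of 37.6 kcal/mol.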